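A: Start with the drawn structure, `C=[C:2]1[N:8](N)[C:7](N)=[N:4][N:1]1C`. The ring holds C2, N8, C7, N4 and N1. C2 carries a methylene group outside the ring, N8 an amino group, C7 a second amino group, and N1 a methyl group.

B: And N4 carries nothing but its ring neighbours, with a double bond drawn to C7. What becomes of the ring?

A: It falls into two fragments, `C/[N:1]=[N:4]/[C-:7]=[NH2+]` and `C=[C:2]=[N:8]N`. N8-C7 breaks and N1-C2 breaks. That leaves C2 and N8 in one fragment, with the methylene group and the amino group still attached. N1, N4 and C7 go into the other fragment, with the methyl group at one end.

B: What do the remaining bonds do in the drawing?

A: N8-C2 rises to a double bond, so C2 ends with two double bonds. N1-N4 rises to a double bond as well, and so does the bond from C7 to its amino nitrogen, while N4-C7 drops to a single bond. C7 is drawn with a negative formal charge, and the nitrogen of its former amino group with a positive one.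

B: At the saddle point the reacting atoms form a ring of five atoms. The geometries come from one optimisation, I take it?

A: Yes, the saddle point and the minima on both sides. For the convention, the level is B3LYP-D3(BJ)/def2-SVP in the gas phase and the energies are given in electronic energy, unless something else is named; a barrier is counted from the minimum at the reactant end of the path.

B: Then the open questions. How high is the climb at the geometry's own level? What do the other two functionals, with their own basis set, give as single points on those same geometries? Which way does each move the number?

A: Barriers come ahead of shifts. For the ring cleavage, on the geometries optimised at B3LYP-D3(BJ)/def2-SVP, the saddle point's and those of the minima on both sides, the barrier in electronic energy above the minimum at the reactant end of the path in the gas phase comes to 90.8 kcal/mol at M06-2X/def2-TZVP, 90.7 kcal/mol at ωB97M-V/def2-TZVP and 83.8 kcal/mol at B3LYP-D3(BJ)/def2-SVP.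

B: Now the reaction energies, in the same order of levels.

A: The geometry's own level gives a reaction energy of 67.1 kcal/mol in electronic energy between the minima at the two ends of the path at B3LYP-D3(BJ)/def2-SVP in the gas phase. The next functional gives a reaction energy of 73.2 kcal/mol in electronic energy between the minima at the two ends of the path at M06-2X/def2-TZVP//B3LYP-D3(BJ)/def2-SVP in the gas phase. The third gives a reaction energy of 75.3 kcal/mol in electronic energy between the minima at the two ends of the path at ωB97M-V/def2-TZVP//B3LYP-D3(BJ)/def2-SVP in the gas phase.

B: And the shifts of the barrier against the geometry's own level?

A: For this saddle point, going from B3LYP-D3(BJ)/def2-SVP to M06-2X/def2-TZVP//B3LYP-D3(BJ)/def2-SVP, in electronic energy in the gas phase, raises the barrier, counted from the minimum at the reactant end of the path, by 7.1 kcal/mol.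

B: The last one?

A: Likewise, going from B3LYP-D3(BJ)/def2-SVP to ωB97M-V/def2-TZVP//B3LYP-D3(BJ)/def2-SVP, in electronic energy in the gas phase, raises the barrier, counted from the minimum at the reactant end of the path, by 7.0 kcal/mol.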